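`[N+:1](=O)([O-])[C@@H:5]1[C@@H:7]([c:9]2ccc(O)cc2)[N:11]([CH2:10]c2cccnc2)[CH2:6][CH2:2][C@H:4]1[c:3]1[cH:8]cccc1Br`

The part that moves is the ring C5-C7-N11-C6-C2-C4. I draw the whole molecule first.

`[N+:1](=O)([O-])[C@@H:5]1[C@@H:7]([c:9]2ccc(O)cc2)[N:11]([CH2:10]c2cccnc2)[CH2:6][CH2:2][C@H:4]1[c:3]1[cH:8]cccc1Br`

I read the ring atom by atom. N11 is its only nitrogen, and it carries C10, a methylene leading to a pyridine ring. C7 sits between N11 and C5 and holds C9, the first atom of a phenol ring, with the hydroxyl opposite the attachment. C5 holds a nitro group through N1. C4 sits on the far side of C5 and holds C3, the first atom of a benzene ring with a bromine on the atom beside it. C2 and C6 are plain methylene carbons, the quiet side of the ring. The drawing fixes the configuration at C4, C5 and C7, and those centres keep it throughout.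

The motion is a piperidine ring moving out of its chair. Bonds stay as drawn from start to end, and only the shape changes. I take my numbers from one place. OrbMol v2 (a neural network potential) gave coordinates and energies.

The drawing leaves several things open. Where does each substituent point in the starting chair? What shape does the ring reach at the end of the step? Does the bromophenyl ring stay still on C4, or does it turn? Does the geometry at N11 change? What does the fold cost? Does the step carry on to the other chair? Must a chair carrying an axial group be the lower chair?

I start with the substituents. N1 on C5 is equatorial, C9 on C7 is equatorial, C10 on N11 is axial and C3 on C4 is equatorial in the starting chair. A chair lies at the start and a boat-like form at the end. A turn about C4-C3 comes with the motion. The total of the bond angles around N11 moves from about 340° through 348° at the transition state to about 350°.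

Now I turn to the energies. The measure is gas-phase electronic energy, from the first minimum. I find a saddle point 12.3 kcal/mol above the start. The path was followed from one starting conformer. The boat-like form needs 5.0 kcal/mol for the reverse step. Counted from the start, the final form is 7.3 kcal/mol higher. The inverted chair lies beyond this step and was not calculated. A chair with an axial group need not be the lower of the ring's two chairs. The potential was trained to match ωB97M-V in def2-TZVPD.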